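The forecaster could see the structures, the bonds that change, the level, the medium and what was asked, and it could see no number from the calculation. It had this step to look at: `[O:5]([C:6](C)=[O:3])[C@H:9]1[C@@H:7](O[C@@H]([C@H]1O)CO)c1n[nH]c2c(ncnc21)S>>[OH:3][C:6](C)=[O:5].c12c(ncnc1c([C:7]1O[C@@H]([C@@H](O)[CH:9]=1)CO)n[nH]2)S`. The reaction is a loss of acetic acid from an acetate.

Reading the drawing for later me: the saturated ring of the reactant has five atoms, one of them an oxygen. C7 and C9 are neighbours in that ring. C7 bears H7, the ring oxygen and the fused bicyclic group. O3 is the carbonyl oxygen of the acetate, and O5 is its ester oxygen, which links C6 to C9. O3-H7 forms, while O5-C9 and C7-H7 break. C6-O3 drops to a single bond, C6-O5 rises to a double bond, and C9-C7 turns into a double bond.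

The forecaster pictured one concerted step through a tight cyclic transition state. The forecaster reasoned that a strong carbon-oxygen bond would be substantially heterolysed in the gas phase, which should make the step costly. It expected a polarised transition state, with some positive charge on C9 and negative charge on the acetate. It thought a secondary C9 would help, while the neighbouring hydroxyl-bearing carbon should oppose cation character there. The forecaster argued that H7 should be easier to remove, since the ring oxygen and the electron-poor fused group should make it more acidic. The new double bond was expected to gain from being an enol ether conjugated with the fused group. The forecaster concluded that these effects should bring the barrier moderately under that of a simple secondary acetate. It assumed that the entropy change would be small, so that the free energy barrier would stay close to the electronic one. For H7, the forecaster expected near-symmetric transfer between C7 and O3, given an acidic hydrogen and a strongly basic carbonyl oxygen.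

Now the calculation. The source of both energies and geometries is OrbMol v2 (a neural network potential). The potential imitates ωB97M-V in def2-TZVPD. A small network trained on like steps at the potential's target DFT level corrected each electronic energy. One convention for these notes: gas-phase free energy (298 K, 1 atm, Grimme's treatment of low modes) is meant, measured from the minimum on the reactant side.

The step comes out with an activation barrier of 45.2 kcal/mol; the blind guess of 43.0 kcal/mol for the barrier lay 2.2 kcal/mol too low. For the overall balance, the computation shows a -1.6 kcal/mol reaction energy between the two end minima, where the products lie together as one complex. The path was followed from a single initial conformer.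

On to the geometry, with the ester link of the acetate: the optimised structures have O5-C9 of length 1.44 Å in the path's first minimum and O5-C9 at 2.00 Å at the saddle point. A note for later me: the Wiberg bond orders were taken from GFN2-xTB. That link shows an O5-C9 bond order of 0.32 at the transition state. Around C6 the saddle point has a C6-O3 bond order of 1.44 and a C6-O5 bond order of 1.44. The ring bond between the two carbons shows a C9-C7 bond order of 1.28. Around H7 there are a C7-H7 bond order of 0.43 and an O3-H7 bond order of 0.36.

Now the lengths around H7, carbon side to begin with. In the reactant H7 is bonded to C7, with a C7-H7 separation of 1.09 Å at the start of the path. The saddle point has a C7-H7 length of 1.31 Å in the transition structure; the guess of 1.32 Å for C7-H7 came out 0.01 Å too long.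

On the oxygen side, the product has O3-H7 measuring 0.98 Å at the product end. The transition state has O3-H7 measuring 1.32 Å. The guess of 1.31 Å for O3-H7 was 0.01 Å too short. The drawing leaves out a hydrogen bond from a hydroxyl hydrogen to O5, present at all three points. The correction enters the electronic energy only, and the thermal terms are the potential's own.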